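`[N-:8]=[N+:6]=[O:1].CN(C)C(=O)[CH:4]=[C:2](C)C>>CN(C)C(=O)[C@H:4]1[N:8]=[N:6][O:1][C:2]1(C)C`

`[N-:8]=[N+:6]=[O:1].CCOC(=O)[CH:4]=[C:2](C)C>>CCOC(=O)[C@H:4]1[N:8]=[N:6][O:1][C:2]1(C)C`

The two reactions drawn here belong to one class: read from left to right, each is a 1,3-dipolar cycloaddition of nitrous oxide to an alkene.

Both reactions start from nitrous oxide, a chain of three atoms with N8 at one end, N6 in the middle and O1 at the other end. Its partner in each is an alkene whose double bond joins C2 and C4. In both alkenes, C2 carries two methyl groups, and C4 carries one hydrogen and a carbonyl group. Two bonds form in each reaction: O1-C2 and N8-C4. The C2-C4 double bond drops to a single bond, and O1-N6 drops to a single bond as well. No bond is drawn as breaking. The one group that is changed sits directly on C4, an atom that takes a new bond. In the dimethylcarbamoyl member, the carbonyl carbon on C4 is bonded to a nitrogen bearing two methyl groups, which makes the alkene an amide. In the ethoxycarbonyl member, that carbonyl carbon is bonded to the oxygen of an ethoxy group, which makes the alkene an ester. Each product contains a ring of five atoms, running O1, N6, N8, C4, C2, with a double bond between N6 and N8. In the ring, C2 keeps its two methyl groups, and C4 keeps its hydrogen and the changed group.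

The level B3LYP-D3(BJ)/def2-SVP and the gas phase apply to every barrier here; which barrier is the lower is said only for gaps over 1.0 kcal/mol; both members' barriers are counted from the separated molecules; both kinds of energy rest on the geometries computed at B3LYP-D3(BJ)/def2-SVP, and the harmonic frequencies are computed there too; the free energies are for 298.15 K, each molecule taken as an ideal gas at 1 atm; from two separated molecules a barrier in free energy also counts the free motion that is lost when the two move as one at the saddle point, which the electronic energy leaves out.

In electronic energy the barrier is 22.6 kcal/mol for the dimethylcarbamoyl member and 24.0 kcal/mol for the ethoxycarbonyl member, a gap of 1.4 kcal/mol with the dimethylcarbamoyl member as the lower.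

The dimethylcarbamoyl member comes to a barrier of 35.4 kcal/mol in free energy, the ethoxycarbonyl member to one of 36.1 kcal/mol: 0.7 kcal/mol apart, and so too close to call.

Between electronic energy and free energy the two barriers move by +12.8 kcal/mol (the dimethylcarbamoyl member) and +12.1 kcal/mol (the ethoxycarbonyl member); with its sign, as the ethoxycarbonyl member's barrier less the dimethylcarbamoyl member's, the gap reads +1.4 kcal/mol and then +0.7 kcal/mol: a move of 0.7 kcal/mol.

Taking the counted pairs of the class together, 214 pairs of 201 reactions, the same change of the kind of energy moves a barrier by 12.1 kcal/mol in the median and a pair's gap by 0.3 kcal/mol, sizes without sign; eight of ten gaps move by 0.7 kcal/mol or less; counted over the 120 pairs whose gap is called in electronic energy: the same order in free energy in 103, the other order in none, too close to call in 17; this pair is one of those counted.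

Turning to a further pair of the class, carry the gap over from electronic energy to free energy unchanged and allow 0.7 kcal/mol, which covers eight cases of ten; against a gap's 0.3 kcal/mol, a barrier's own median move is 12.1 kcal/mol: twice as much or more; these numbers are on the change of the kind of energy alone, not on how true the harmonic treatment is.

This pair's own move of the gap, 0.7 kcal/mol, lies within the 0.7 kcal/mol that covers eight cases of ten; the pair's order, called in electronic energy, comes too close to call in free energy.

How often such an estimate holds was counted on some computed cases of the class; for further cases it may hold less often.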